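How far does the barrier of this step shift between the two calculations, and what do I allow for on a next step of its kind?

Let us start with what is drawn, the groups on and next to the reacting atoms of this step: `[CH-:1]=[NH2+:6].C=C=C(C)[CH3:4]>>C=C=C(C)[CH2:4][CH2:1][NH2:6]`. The steps of its class are taken from two public data sets and computed anew: those in which the same pattern of bonds between the same elements forms, breaks and changes in order.

The left-hand partner, `[CH-:1]=[NH2+:6]`, holds one carbon and one nitrogen. C1 bears one hydrogen of its own and a formal negative charge. It is joined by a double bond to N6, which bears two hydrogens and a formal positive charge. The molecule as a whole is neutral, and nothing else sits on either atom.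

The other partner, `C=C=C(C)[CH3:4]`, is an allene of five carbons. It has a terminal methylene group, a central carbon with a double bond on each side, and a third allene carbon bearing two methyl groups. C4 is the carbon of one of those methyl groups. It bears three hydrogens, and H4 is one of them. C4 is joined to the third allene carbon. The second methyl group and the two double bonds carry no label, and none of their bonds changes.

In this step two bonds form and one breaks. C4-H4 breaks. C1-H4 forms. C4-C1 is a new bond as well. C1-N6 drops to a single bond. At the saddle point, C1, C4 and H4 form a ring of three atoms, and C1-N6 lies outside that ring.

In the product, `C=C=C(C)[CH2:4][CH2:1][NH2:6]`, C1 bears two hydrogens and is linked to C4, and N6 is a neutral amine nitrogen with its two hydrogens.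

Barriers from the separated molecules, in electronic energy, in the gas phase, on geometries optimised at B3LYP-D3(BJ)/def2-SVP.

-5.0 kcal/mol: by so much this step's barrier moves from B3LYP/def2-SVP, 15.3 kcal/mol, to B3LYP-D3(BJ)/def2-SVP, 10.3 kcal/mol.

In its class, 48 steps computed alike, the same change comes to -4.5 kcal/mol in the median and to between -6.2 kcal/mol and -3.6 kcal/mol in eight of ten: this step lies inside that span.

The barrier at B3LYP/def2-SVP with the class's median added came within 1.7 kcal/mol of the barrier at B3LYP-D3(BJ)/def2-SVP in eight of ten or more of these steps: allow for as much on a next step of the class.

This step's own sum, 10.8 kcal/mol, misses its barrier at B3LYP-D3(BJ)/def2-SVP by 0.5 kcal/mol: within the allowance; with nothing added the two barriers lie 5.0 kcal/mol apart; this step is itself among the 48 steps counted.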